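Student: How does the three-membered ring in this molecule end up as a six-membered one, and where along the way is the top of the climb?

Let us begin at the reactant end of the path, with every bond still as drawn. The reactant is `N[C@H:2]1O[C@@H:1]1/[CH:5]=[NH+:7]\[CH2-:9]`. It holds a small ring made of C1, C2 and an oxygen atom. C2 carries an amino group. C1 carries a side chain: C5, then N7, which is drawn with a positive formal charge, then the methylene end C9, which is drawn with a negative formal charge. The product is `N[CH:2]1O[CH:1]=[CH:5][NH:7][CH2:9]1`, a ring of six atoms in which the oxygen, C1, C5, N7, C9 and C2 follow one another around the circle.

Comparing the two drawings tells us what has to happen. C2-C9 forms, and that is the bond that ties the end of the side chain to the ring carbon bearing the amino group. C2-C1 breaks, which opens the small ring while the oxygen stays attached to both carbons. In the drawings C1-C5 rises to a double bond and C5-N7 drops to a single bond. The whole change reads `N[C@H:2]1O[C@@H:1]1/[CH:5]=[NH+:7]\[CH2-:9]>>N[CH:2]1O[CH:1]=[CH:5][NH:7][CH2:9]1`.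

That leaves us with questions the drawings cannot settle. How high is the climb? Where on the path does the transition state lie? And how do the two bonds at C2 stand at different places along the way?

Two conventions are needed. On the energies, what follows is electronic energy at B3LYP-D3(BJ)/def2-SVP in the gas phase wherever nothing else is named, with each barrier counted from the minimum at the reactant end of the path. On the bonds, by bond order is meant the Wiberg bond order in the IAO basis, by charge the IAO charge.

Now walk along the path and keep your eye on C2 and its two partners, C9 and C1. Near the start of the stretch, at 1% of the stretch of the path in which the bonds change the electronic energy at B3LYP-D3(BJ)/def2-SVP in the gas phase is 18.1 kcal/mol above the minimum at the reactant end of the path, with C2-C9 at 2.75 Å (bond order 0.07), C2-C1 at 1.58 Å (0.87).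

Next, look for the top. In the calculation the transition state lies at 25% of the stretch of the path in which the bonds change. What do the two bonds at C2 look like at that place? The optimised path shows that at 25% of the stretch of the path in which the bonds change the electronic energy at B3LYP-D3(BJ)/def2-SVP in the gas phase is 35.4 kcal/mol above the minimum at the reactant end of the path, with C2-C9 at 2.63 Å (bond order 0.34), C2-C1 at 1.89 Å (0.47). As for its character, judged by how far the bond changes have come, the transition state is central.

You asked about the height, and for this step the computed profile has a barrier in electronic energy above the minimum at the reactant end of the path at B3LYP-D3(BJ)/def2-SVP in the gas phase that comes to 35.4 kcal/mol. A second treatment on the same geometries yields a barrier in electronic energy above the minimum at the reactant end of the path at ωB97M-V/def2-TZVP//B3LYP-D3(BJ)/def2-SVP in the gas phase that comes to 37.1 kcal/mol.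

How far along is each bond when its change reaches the midpoint? For the bond of the small ring, C2-C1 is half changed at 25% of the stretch of the path in which the bonds change. For the bond that closes the six-membered ring, C2-C9 is half changed at 37% of that stretch. On the shape of the profile, the path runs in one stage.

Finally, move on toward the product end and look once again at the same two distances from C2, where at 74% of the stretch of the path in which the bonds change the electronic energy at B3LYP-D3(BJ)/def2-SVP in the gas phase is 3.6 kcal/mol above the minimum at the reactant end of the path, with C2-C9 at 2.17 Å (bond order 0.74), C2-C1 at 2.25 Å (0.05).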